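`C[N+:1](=[CH2:2])[N-:9]C(=O)C(F)(F)F.COC(=O)O[CH:5]=[CH2:3]`

Student: Can you walk me through what happens, bond by bond, when these two molecules join?

Tutor: Two bonds have to be made, C2-C3 and N9-C5, and the reaction as drawn is `C[N+:1](=[CH2:2])[N-:9]C(=O)C(F)(F)F.COC(=O)O[CH:5]=[CH2:3]>>COC(=O)O[C@H:5]1[N:9](C(=O)C(F)(F)F)[N:1](C)[CH2:2][CH2:3]1`. No bond has to be broken completely. C2-N1 drops to a single bond, and C3-C5 drops to a single bond.

Now take the partners one at a time. In `C[N+:1](=[CH2:2])[N-:9]C(=O)C(F)(F)F`, N1 carries a methyl group and a formal positive charge. It is double-bonded to the methylene carbon C2 and joined to N9, which carries a formal negative charge and the trifluoroacetyl group. In `COC(=O)O[CH:5]=[CH2:3]`, C3 is the methylene end of the double bond, and C5 carries the oxygen of the methoxycarbonyloxy group. Reading the labels across the arrow, C2 ends up bonded to C3 and N9 to C5, so the atoms N1, C2, C3, C5 and N9 make up a ring. The product `COC(=O)O[C@@H]1CCN(C)N1C(=O)C(F)(F)F` holds a five-membered ring, and its methyl and trifluoroacetyl groups stand on the two neighbouring ring nitrogens.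

As drawn, from left to right, this step is a 1,3-dipolar cycloaddition of an azomethine imine to an alkene.

The transition state in the calculation has the exo shape, with the methoxycarbonyloxy group as the reference group. The path has a single stage. The rest is open, and we walk along the path to find it.

The level is B3LYP-D3(BJ)/def2-SVP in the gas phase, the energies are given in electronic energy and a barrier is counted from the complex of the two partners, unless something else is named. Charges are IAO charges and bond orders are Wiberg bond orders in the IAO basis.

The atoms to watch are C2 and C3 on one side, N9 and C5 on the other. 3% of the way along the stretch of the path in which the bonds change, the electronic energy at B3LYP-D3(BJ)/def2-SVP in the gas phase lies 2.8 kcal/mol above the complex of the two partners; C2-C3 measures 2.70 Å (bond order 0.08), N9-C5 measures 2.58 Å (0.07).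

Where does the transition state lie? The transition state is reached at 37% of the stretch of the path in which the bonds change. How high does it stand? The calculation gives a barrier of 7.7 kcal/mol at B3LYP-D3(BJ)/def2-SVP in the gas phase, in electronic energy, above the complex of the two partners. Beside it stands a barrier of 11.7 kcal/mol at ωB97M-V/def2-TZVP//B3LYP-D3(BJ)/def2-SVP in the gas phase, in electronic energy, above the complex of the two partners.

The same pairs, C2 with C3 and N9 with C5, are the ones to read at that point. 37% of the way along the stretch of the path in which the bonds change, the electronic energy at B3LYP-D3(BJ)/def2-SVP in the gas phase lies 7.7 kcal/mol above the complex of the two partners; C2-C3 measures 2.16 Å (bond order 0.39), N9-C5 measures 2.32 Å (0.23). The path goes on beyond the point at 37% of that stretch: the energy there is still 44.1 kcal/mol above the minimum at the product end of the path. The whole step carries a -36.4 kcal/mol reaction energy at B3LYP-D3(BJ)/def2-SVP in the gas phase, in electronic energy, between the minima at the two ends of the path.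

Do the two new bonds change together, or one after the other? Along the path C2-C3 changes before N9-C5. Where does each of them reach the middle of its change? C2-C3 reaches half of its change at 43% of the stretch of the path in which the bonds change, and N9-C5 reaches half of its change at 63% of that stretch.

Is the transition state early or late? At the transition state the two forming bonds stand, on average, at 30% of their change in bond order; under 40% counts as early and over 60% as late, so it is early; the per cent of the stretch measures something else, the place on the way.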